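Notes to self on this closure, straight from the drawing: `FC(F)(F)[C+]([CH:2]=[CH2:5])[C:7](F)=[CH2:1]>>FC(F)(F)C1=[C:7](F)[CH2:1][CH2:5][CH+:2]1`. The unlabelled central carbon carries the formal positive charge, a trifluoromethyl group and two alkene arms. One arm is the C5-C2 double bond, with C5 as a bare methylene end. The other arm is the C7-C1 double bond, with a fluorine on C7 and C1 as the second methylene end. The two methylene ends are what join: C5-C1 forms. C5-C2 drops to a single bond, C7-C1 drops to a single bond, and the bond from the central carbon to C7 rises to a double bond. The ring in the drawn product has five members, and the formal charge is drawn on C2 there.

The step drawn here, read from left to right, is a 4 pi electrocyclic ring closure of a pentadienyl cation.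

Open questions: how far apart are the two methylene ends at the saddle point, how much of the new bond exists there, and how much order have the two double bonds given up? Bond orders are Wiberg bond orders in the IAO basis and charges are IAO charges, at B3LYP-D3(BJ)/def2-SVP. The optimised saddle point has a C5-C1 distance of 2.48 Å at the transition state, set against a C5-C1 distance of 1.53 Å at the product end of the path. Three of its bonds in play are C5-C1 with a bond order of 0.30 at the transition state, C5-C2 with a bond order of 1.47 and C7-C1 with a bond order of 1.46. C5-C1 has made 20% of its change in bond order. The saddle point is early, and the path has a single stage.

Does either methylene end take up positive charge on the way there? The path has C5 with a charge of -0.09 e at the reactant end of the path beside C5 with a charge of -0.11 e at the transition state. The other methylene end has C1 with a charge of -0.16 e at the reactant end of the path beside C1 with a charge of -0.19 e at the transition state.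

Now, how high is the climb, and where does the step end? The level is ωB97M-V/def2-TZVP//B3LYP-D3(BJ)/def2-SVP in the gas phase and the energies are given in free energy (low modes after Grimme, 1 atm), unless something else is named; a barrier is counted from the reactant at its lowest located minimum. The climb comes out as a barrier of 4.6 kcal/mol in free energy (low modes after Grimme, 1 atm) above the reactant at its lowest located minimum at ωB97M-V/def2-TZVP//B3LYP-D3(BJ)/def2-SVP in the gas phase. The step closes with a reaction energy in free energy (low modes after Grimme, 1 atm) between the separate, relaxed molecules of the two sides at ωB97M-V/def2-TZVP//B3LYP-D3(BJ)/def2-SVP in the gas phase that comes to -37.0 kcal/mol.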